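The bonds to be made and broken can be read from the reaction as drawn, `[CH:7]#[N+:2][NH-:8].CO[C@@H](C)[CH:6]=[O:3]>>CO[C@@H](C)[C@@H:6]1[NH:8][N:2]=[CH:7][O:3]1`. The step drawn here, read from left to right, is a 1,3-dipolar cycloaddition of a nitrile imine to a carbonyl group. Two bonds form, C7-O3 and N8-C6, and none breaks outright. On the left stand two separate molecules. One, `[CH:7]#[N+:2][NH-:8]`, is a chain of three heavy atoms: C7 carries one hydrogen and a triple bond to N2, N2 bears a formal positive charge, and N8, with one hydrogen, bears a formal negative charge. The other, `CO[C@@H](C)[CH:6]=[O:3]`, is an aldehyde: C6 carries one hydrogen and a double bond to O3, and its remaining bond runs to a stereogenic carbon with a methoxy group and a methyl group. On the right stands one neutral molecule, `CO[C@@H](C)[C@@H:6]1[NH:8][N:2]=[CH:7][O:3]1`, a five-membered ring in which O3 joins C6 and C7, and N8 joins C6 and N2. C7-N2 is a double bond there, O3-C6 drops to a single bond, and both formal charges are gone. C6 is a new stereocentre, drawn as a single configuration. Throughout this class two molecules become one; both reaction energies are differences between the separate, relaxed molecules of the two sides, product side less reactant side; energies, geometries and harmonic frequencies alike come from B3LYP-D3(BJ)/def2-SVP, gas phase. The correction of this step is +6.4 kcal/mol: its reaction energy is -52.8 kcal/mol in electronic energy and -46.4 kcal/mol with zero-point energy. The correction is a change in zero-point energy, the energy that every vibration keeps even at absolute zero: two molecules end as one, so free motion has turned into further vibrations, and the product side holds more zero-point energy. Taking every class together, over 22,029 computed steps in which two molecules become one, none larger than 28 non-hydrogen atoms, the corrections centre on a median of +4.5 kcal/mol, with four in five between +3.4 kcal/mol and +5.6 kcal/mol; without a class to go by, the estimate is the electronic reaction energy plus 4.5 kcal/mol, give or take 1.1 kcal/mol. That margin comes from the classes counted, most of them cycloadditions, and holds less often outside them. Set apart as this class, 67 counted steps show a median correction of +5.2 kcal/mol, with +4.2 kcal/mol to +6.3 kcal/mol for four in five; this step lies over that range. With the class known, add 5.2 kcal/mol to a further step's electronic reaction energy to get the one with zero-point energy, with a margin of 1.1 kcal/mol, that range's farthest reach from its median; such a margin covers the correction alone and says nothing of how accurate either reaction energy is. For this step the count of molecules alone leads to -48.3 kcal/mol, the calculation to -46.4 kcal/mol: a gap of 1.9 kcal/mol, outside the count's margin of 1.1 kcal/mol. With the class known, -52.8 kcal/mol plus 5.2 kcal/mol comes to -47.6 kcal/mol, which leaves 1.2 kcal/mol to the computed -46.4 kcal/mol, outside the class's margin of 1.1 kcal/mol; of the two the class's rule lands nearer.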